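The forecaster could see the structures of this case, the bonds that change, the level and the medium; it could see no number of the calculation, whether energy, length or bond order. The reactant is `O=[C:9]1[CH2:3][CH:7]=[CH:2][C@H:5](c2ccco2)[O:6]1`, and the products are `O=[C:9]=[O:6]` and `[CH2:3]=[CH:7]/[CH:2]=[CH:5]/c1ccco1`. The six-membered ring of the reactant runs through O6, C9, C3, C7, C2 and C5. C9 carries the carbonyl oxygen, C3 is a methylene carbon, C7 and C2 share the ring double bond, and C5 bears the furyl group. The step drawn here, read from left to right, is a retro-hetero-Diels-Alder loss of carbon dioxide from a 3,6-dihydro-2-pyranone to a diene. Two bonds break in this step, C3-C9 and C5-O6. C3-C7 and C2-C5 each rise to a double bond, C7-C2 drops to a single bond, and O6-C9 rises to a double bond. C9 and O6 leave as carbon dioxide, while C5, C2, C7 and C3 remain as a diene attached to the furan.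

The forecaster judged that opening this ring and expelling carbon dioxide would be demanding. The furyl group on C5 should ease the climb somewhat, since C5 was expected to take on partial radical or cationic character as the carbon-oxygen bond lengthens, and conjugation with the furan should stabilise that character. The forecaster also reasoned that the furan should stabilise the product diene and that the formation of carbon dioxide should add a driving force. From this balance the forecaster inferred a single figure for the barrier.

For the lengths, the forecaster reasoned that C5-O6 would be the more stretched of the two bonds at the transition state. That bond was thought to be the weaker one, and it should gain from its place next to the furan. The oxygen should relax toward a cumulated carbonyl. The forecaster pictured C3-C9 as an ordinary single bond beside a carbonyl that would lag behind. Both should stand beyond bonding distance yet short of their broken values. The forecaster assumed that the step would release electronic energy over a demanding climb, and it concluded that the transition state should sit roughly midway along the path.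

Energies come next, and barriers are counted from the minimum at the reactant end of the path; unless something else is named they are given in electronic energy, in the gas phase, at ωB97M-V/def2-TZVP//B3LYP-D3(BJ)/def2-SVP. The calculation arrives at a 35.4 kcal/mol barrier in electronic energy above the minimum at the reactant end of the path at ωB97M-V/def2-TZVP//B3LYP-D3(BJ)/def2-SVP in the gas phase. The blind forecast of 38.0 kcal/mol for the barrier in electronic energy above the minimum at the reactant end of the path at ωB97M-V/def2-TZVP//B3LYP-D3(BJ)/def2-SVP in the gas phase was 2.6 kcal/mol too high. The step as a whole comes out with a reaction energy of -3.7 kcal/mol in electronic energy between the minima at the two ends of the path at ωB97M-V/def2-TZVP//B3LYP-D3(BJ)/def2-SVP in the gas phase.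

The geometry is the next question. The computed path takes the carbon-carbon bond from a C3-C9 distance of 1.52 Å at the reactant end of the path to a C3-C9 distance of 1.69 Å at the transition state. The forecast of 2.15 Å for C3-C9 was 0.46 Å too long. The carbon-oxygen bond runs from a C5-O6 distance of 1.44 Å at the reactant end of the path to a C5-O6 distance of 2.23 Å at the transition state. The forecast of 2.25 Å for C5-O6 was 0.02 Å too long, which counts as a hit.

For the electronic side of the picture, by bond order is meant the Wiberg bond order in the IAO basis, by charge the IAO charge, at B3LYP-D3(BJ)/def2-SVP. The bond order of C5-O6 at the transition state, 0.24, is smaller than that of C3-C9, 0.70. Among the bonds of the emerging diene, the optimised structure has a C3-C7 bond order of 1.21 at the transition state, a C2-C5 bond order of 1.33 and a C7-C2 bond order of 1.54. The emerging carbon dioxide is represented by an O6-C9 bond order of 1.46. Expressed as progress, C3-C9 stands at 27% of its change in bond order, and C5-O6 stands at 73% of its change in bond order. As to the course of the step, the path runs in one stage, and along the path C5-O6 changes before C3-C9. Where the transition state lies on the path is the remaining question. On average the two breaking bonds stand at 50% of their change in bond order at the transition state. The blind forecast that the transition state would be central holds: this is a central transition state.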